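`[H]/N=C/[CH:2]=[CH2:1].C=[CH:6][CH3:9]`

Two bonds have to be made, H6-C2 and H9-C1, and two have to be broken, C6-H6 and C9-H9. The hydrogens H6 and H9 sit on neighbouring carbons of `C=[CH:6][CH3:9]` and are handed over to the neighbouring carbons C2 and C1 of `[H]/N=C/[CH:2]=[CH2:1]`.

What is left on each side? In the hydrogen-giving molecule C9-C6 rises to a double bond. C6 keeps the double bond that it has to its other neighbour as drawn, and the product is `C=C=C`. In the hydrogen-taking molecule C2-C1 drops to a single bond, while the carbon-nitrogen double bond stays as drawn, and the product is `[H]/N=C/CC`.

What shape does the saddle point have? The reacting atoms C1, C2, H6, C6, C9 and H9 form a ring of six atoms there.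

On what footing do the energies stand? Here the level is B3LYP-D3(BJ)/def2-SVP in the gas phase and the energies are given in electronic energy, unless something else is named; a barrier is counted from the separated molecules. The saddle point and the minima on both sides were optimised at this level; each of the other two levels is a single point on those same structures.

How high is the barrier, and how does the number depend on the level at which it is evaluated? These are the open questions, and the shifts come before the barriers themselves.

What does the step to M06-2X/def2-TZVP do? The calculation finds that in electronic energy in the gas phase, the change from B3LYP-D3(BJ)/def2-SVP to M06-2X/def2-TZVP//B3LYP-D3(BJ)/def2-SVP raises the barrier, counted from the separated molecules, by 8.3 kcal/mol.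

And the step to ωB97M-V/def2-TZVP? Here, in electronic energy in the gas phase, the change from B3LYP-D3(BJ)/def2-SVP to ωB97M-V/def2-TZVP//B3LYP-D3(BJ)/def2-SVP raises the barrier, counted from the separated molecules, by 9.4 kcal/mol.

What, then, are the barriers themselves, in the same order of levels? For this double hydrogen transfer, with the saddle point and the minima on both sides kept as optimised at B3LYP-D3(BJ)/def2-SVP, the barrier in electronic energy above the separated molecules in the gas phase comes to 50.3 kcal/mol at B3LYP-D3(BJ)/def2-SVP, 58.6 kcal/mol at M06-2X/def2-TZVP and 59.7 kcal/mol at ωB97M-V/def2-TZVP.

How do the two sides of the reaction stand relative to each other? At the geometry's own level the computed result is a reaction energy of 12.7 kcal/mol in electronic energy between the separate, relaxed molecules of the two sides at B3LYP-D3(BJ)/def2-SVP in the gas phase. The next level yields a reaction energy of 11.2 kcal/mol in electronic energy between the separate, relaxed molecules of the two sides at M06-2X/def2-TZVP//B3LYP-D3(BJ)/def2-SVP in the gas phase. The remaining level has a reaction energy of 11.4 kcal/mol in electronic energy between the separate, relaxed molecules of the two sides at ωB97M-V/def2-TZVP//B3LYP-D3(BJ)/def2-SVP in the gas phase.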